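How high is the barrier for `C1CC1[SiH2:5][CH2:8][C:1]#[N:7]>>C1CC1[SiH2:5][N:7]=[C:1]=[CH2:8]`, and how much does that number depend on the level of theory?

Let us begin with the bonds. Si5-N7 forms and Si5-C8 breaks: silicon gives up the methylene carbon C8 and takes the nitrogen N7 of the cyano group as its new partner. Between those two atoms stands C1. C8-C1 rises to a double bond and C1-N7 drops to a double bond, and the product carries C8, C1 and N7 in a row joined by two double bonds. The three-membered ring on silicon stands unchanged on both sides of the arrow. As drawn, from left to right, this step is a 1,3 shift of silicon from carbon to nitrogen in alpha-silyl nitriles.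

Silicon has to pass from C8 to N7, and three things are open. How high is the saddle point on that way? How far does its height differ from one level of theory to the next? And what energy separates reactant and product?

The saddle point and the minima on both sides were optimised once, at B3LYP-D3(BJ)/def2-SVP in the gas phase, and every other level named here is a single point on those structures. The level is B3LYP-D3(BJ)/def2-SVP in the gas phase, the energies are given in electronic energy and a barrier is counted from the reactant at its lowest located minimum, unless something else is named.

Take the shifts from level to level; the barriers themselves come then. Begin with the dispersion term: at B3LYP-D3(BJ)/def2-SVP, in electronic energy, the D3(BJ) dispersion term moves the barrier, counted from the reactant at its lowest located minimum, by 0.8 kcal/mol: the two values count as about the same. Next comes a new basis set on the same functional: going from B3LYP-D3(BJ)/def2-SVP to B3LYP-D3(BJ)/def2-TZVP//B3LYP-D3(BJ)/def2-SVP, in electronic energy in the gas phase, lowers the barrier, counted from the reactant at its lowest located minimum, by 2.5 kcal/mol. A different functional and a different basis set follow: going from B3LYP-D3(BJ)/def2-SVP to M06-2X/6-311+G(d,p)//B3LYP-D3(BJ)/def2-SVP, in electronic energy in the gas phase, lowers the barrier, counted from the reactant at its lowest located minimum, by 1.3 kcal/mol. The third functional appears with that same basis set: going from B3LYP-D3(BJ)/def2-SVP to ωB97X-D/6-311+G(d,p)//B3LYP-D3(BJ)/def2-SVP, in electronic energy in the gas phase, raises the barrier, counted from the reactant at its lowest located minimum, by 1.6 kcal/mol. Now keep that functional and return to the basis set of the optimisation: going from B3LYP-D3(BJ)/def2-SVP to ωB97X-D/def2-SVP//B3LYP-D3(BJ)/def2-SVP, in electronic energy in the gas phase, raises the barrier, counted from the reactant at its lowest located minimum, by 2.2 kcal/mol.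

Now the heights themselves, in the same sequence of levels. Keeping the structures of the saddle point and of the minima on both sides as B3LYP-D3(BJ)/def2-SVP gave them, the barrier in electronic energy above the reactant at its lowest located minimum in the gas phase is 54.0 kcal/mol at B3LYP-D3(BJ)/def2-SVP, 54.8 kcal/mol at B3LYP/def2-SVP, 51.5 kcal/mol at B3LYP-D3(BJ)/def2-TZVP, 52.7 kcal/mol at M06-2X/6-311+G(d,p), 55.6 kcal/mol at ωB97X-D/6-311+G(d,p) and 56.2 kcal/mol at ωB97X-D/def2-SVP.

There remains the energy between the two ends of the arrow, `N#CC[SiH2]C1CC1` and `C=C=N[SiH2]C1CC1`, again in the same sequence. The optimised pair of minima has a reaction energy of 7.9 kcal/mol at B3LYP-D3(BJ)/def2-SVP in the gas phase, in electronic energy, between the reactant and the product, each at its lowest located minimum, and the next level assigns it a reaction energy of 7.3 kcal/mol at B3LYP/def2-SVP//B3LYP-D3(BJ)/def2-SVP in the gas phase, in electronic energy, between the reactant and the product, each at its lowest located minimum. For the two levels behind those, the calculation has a reaction energy of 6.9 kcal/mol at B3LYP-D3(BJ)/def2-TZVP//B3LYP-D3(BJ)/def2-SVP in the gas phase, in electronic energy, between the reactant and the product, each at its lowest located minimum and a reaction energy of 10.9 kcal/mol at M06-2X/6-311+G(d,p)//B3LYP-D3(BJ)/def2-SVP in the gas phase, in electronic energy, between the reactant and the product, each at its lowest located minimum. The remaining two levels yield a reaction energy of 11.9 kcal/mol at ωB97X-D/6-311+G(d,p)//B3LYP-D3(BJ)/def2-SVP in the gas phase, in electronic energy, between the reactant and the product, each at its lowest located minimum and a reaction energy of 10.7 kcal/mol at ωB97X-D/def2-SVP//B3LYP-D3(BJ)/def2-SVP in the gas phase, in electronic energy, between the reactant and the product, each at its lowest located minimum.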